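Read the groups off the drawing: a dimethylamino group sits directly on the carbene carbon, and a trifluoromethyl group sits on the carbon next to it. The reaction as drawn is `C[N:6](C)[C:3][CH2:1]C(F)(F)F>>C[N:6](C)/[CH:3]=[CH:1]\C(F)(F)F`. As drawn, from left to right, this step is a 1,2-shift of hydrogen in a singlet carbene.

The reactant is a short open chain with no ring anywhere, and neither side of the drawing carries a formal charge. Its carbene carbon is C3, which has two neighbours as drawn: N6 of the dimethylamino group and the methylene carbon C1. C3 bears no hydrogen at all. N6 holds two methyl groups beside its bond to C3, and it bears no hydrogen either. C1 is the busy end of the chain: it is bonded to C3, to two hydrogens, one of them named H1, and to the carbon of the trifluoromethyl group. That group's three fluorines stand on an unlabelled carbon.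

One hydrogen changes place: H1 starts on C1 and ends on C3, two carbons that are directly bonded to each other. The H1-C1 bond breaks. The H1-C3 bond forms. C1-C3 rises to a double bond. Nothing is added and nothing leaves, so reactant and product are isomers. The product is an open-chain alkene: C3 now bears the former H1 and the dimethylamino group, and C1 bears its remaining hydrogen and the trifluoromethyl group.

The geometries come from B3LYP-D3(BJ)/def2-SVP; the barriers, electronic energies in the gas phase, count from the reactant at its lowest located minimum. This step's barrier reads 31.8 kcal/mol at B3LYP-D3(BJ)/def2-SVP and 35.4 kcal/mol at ωB97M-V/def2-TZVP, a move by +3.6 kcal/mol. Among the 117 steps of its class computed alike the median move is +0.8 kcal/mol; between -0.7 kcal/mol and +2.2 kcal/mol lie eight of ten: this step lies over the upper end of that span. The barrier at B3LYP-D3(BJ)/def2-SVP with the class's median added came within 1.5 kcal/mol of the barrier at ωB97M-V/def2-TZVP in eight of ten or more of these steps: allow for as much on a next step of the class. On this step itself 31.8 kcal/mol with the median added gives 32.6 kcal/mol, 2.8 kcal/mol from the 35.4 kcal/mol at ωB97M-V/def2-TZVP: outside that allowance; with nothing added the two barriers lie 3.6 kcal/mol apart; this step is itself among the 117 steps counted.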